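`COC(OC)[C@:2]12[CH:5]=[CH:11][C@H:8]([CH:10]=[CH:3]1)[CH2:4][CH2:9]2>>COC(OC)[c:2]1[cH:5][cH:11][cH:8][cH:10][cH:3]1.[CH2:4]=[CH2:9]`

`c1coc([C@@:2]23[CH:5]=[CH:11][C@@H:8]([CH:10]=[CH:3]2)[CH2:4][CH2:9]3)c1>>c1coc(-[c:2]2[cH:5][cH:11][cH:8][cH:10][cH:3]2)c1.[CH2:4]=[CH2:9]`

The two reactions drawn here belong to one class: read from left to right, each is a retro-Diels-Alder loss of an alkene from a bicyclooctadiene to an arene.

Both reactions share one skeleton: a bicyclooctadiene whose bridgehead carbons, C2 and C8, are linked by three two-carbon bridges. Two of these bridges carry a double bond, C5-C11 and C10-C3, and the third, C4-C9, is saturated. C8 bears a hydrogen atom. In the dimethoxymethyl member and the 2-furyl member alike, two bonds break, C2-C9 and C8-C4, and no bond forms between atoms that were apart. C4-C9 rises to a double bond, and C4 and C9 leave as ethene. The atoms C2, C5, C11, C8, C10 and C3 stay bonded in their ring, which becomes the arene ring; C5-C11 and C10-C3, drawn double in the reactant, and C2-C5, C2-C3, C11-C8 and C8-C10, drawn single there, are ring bonds of the arene. The group that differs is bonded to C2, the bridgehead at which C2-C9 breaks. In the dimethoxymethyl member it is a carbon bearing two methoxy groups and a hydrogen atom. In the 2-furyl member it is a furan ring, joined to C2 through the carbon next to its oxygen. Each group stays on C2, so the dimethoxymethyl member gives ethene and a benzene ring with the dimethoxymethyl group, and the 2-furyl member gives ethene and a benzene ring with the 2-furyl group.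

No lower barrier is named where the two lie within 1.0 kcal/mol; both members' barriers are counted from the reactant at its lowest located minimum; all barriers here are electronic energies in the gas phase; each structure is the one optimised at B3LYP-D3(BJ)/def2-SVP, whatever the level of its energy.

For the dimethoxymethyl member the barrier at B3LYP/def2-SVP is 28.7 kcal/mol, for the 2-furyl member it is 25.6 kcal/mol, a gap of 3.1 kcal/mol with the 2-furyl member as the lower.

At B3LYP-D3(BJ)/def2-SVP, the dimethoxymethyl member has a barrier of 28.1 kcal/mol and the 2-furyl member one of 24.7 kcal/mol: the 2-furyl member has the lower barrier, by 3.4 kcal/mol.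

With the change of level the dimethoxymethyl member's barrier moves by -0.6 kcal/mol and the 2-furyl member's by -0.9 kcal/mol: the gap (the 2-furyl member's barrier less the dimethoxymethyl member's) goes from -3.1 kcal/mol to -3.4 kcal/mol and so moves by 0.3 kcal/mol.

Among 86 counted pairs that 83 reactions of the class form, a gap moves by 0.1 kcal/mol in the median where a barrier moves by 1.1 kcal/mol (sizes alone), and by 0.3 kcal/mol or less in eight pairs of ten; among the 36 pairs with a called gap at B3LYP/def2-SVP the order is the same at B3LYP-D3(BJ)/def2-SVP for 35, the other way round for none and too close to call for 1; this pair is among those counted.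

When a further pair of the class is taken up, the estimate of the gap at B3LYP-D3(BJ)/def2-SVP is the gap at B3LYP/def2-SVP, to within 0.3 kcal/mol in eight cases of ten; against a gap's 0.1 kcal/mol, a barrier's own median move is 1.1 kcal/mol: twice as much or more; these numbers leave aside how near either level comes to the truth.

For this pair the gap's move is 0.3 kcal/mol: within the 0.3 kcal/mol that covers eight cases of ten; the 2-furyl member has the lower barrier at B3LYP/def2-SVP and at B3LYP-D3(BJ)/def2-SVP alike: the order holds.

How often such an estimate holds was counted on some computed cases of the class; for further cases it may hold less often.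

On the same geometries the more reliable ωB97M-V/def2-TZVP gives barriers of 34.8 kcal/mol for the dimethoxymethyl member and 32.6 kcal/mol for the 2-furyl member.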